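`C[CH:1]=[N+:4]=[N-:5].Clc1cccc(C[C:7]#[CH:9])c1`

The diazo carbon C1 of `C[CH:1]=[N+:4]=[N-:5]` carries a methyl group and one hydrogen, and it is joined to N4, which is joined in turn to the terminal N5. In `Clc1cccc(C[C:7]#[CH:9])c1`, the terminal alkyne carbon C9 carries one hydrogen, while C7 carries a methylene group that links it to a benzene ring with chlorine in the meta position. The step as drawn is `C[CH:1]=[N+:4]=[N-:5].Clc1cccc(C[C:7]#[CH:9])c1>>C[C@H:1]1[N:4]=[N:5][C:7](Cc2cccc(Cl)c2)=[CH:9]1`. As drawn, from left to right, this step is a 1,3-dipolar cycloaddition of a diazo compound to an alkyne.

Two bonds form, C1-C9 and N5-C7, and a five-membered ring closes over C1, N4, N5, C7 and C9. C1-N4 drops to a single bond, and C9-C7 drops to a double bond. The product keeps the methyl group on C1 and the substituted methylene group on C7, and C9 keeps its hydrogen.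

The saddle point and the minima on both sides were optimised at B3LYP-D3(BJ)/def2-SVP, and at the saddle point the reacting atoms form a ring of five atoms. Every other level is a single point on those structures. How high does the saddle point lie above the two separated molecules at each level? And how far apart do the two sides of the step lie?

The setting, unless another is named: electronic energy, B3LYP-D3(BJ)/def2-SVP, the gas phase, with a barrier measured from the separated molecules. The level of the geometry itself gives a barrier of 10.6 kcal/mol above the separated molecules, in electronic energy at B3LYP-D3(BJ)/def2-SVP in the gas phase. A single point that changes the basis set alone gives a barrier of 12.7 kcal/mol above the separated molecules, in electronic energy at B3LYP-D3(BJ)/def2-TZVP//B3LYP-D3(BJ)/def2-SVP in the gas phase. A different functional on that same basis set yields a barrier of 11.4 kcal/mol above the separated molecules, in electronic energy at PBE0-D3(BJ)/def2-TZVP//B3LYP-D3(BJ)/def2-SVP in the gas phase. A level that differs from the geometry's own in both functional and basis set comes with a barrier of 14.2 kcal/mol above the separated molecules, in electronic energy at ωB97X-D/6-311+G(d,p)//B3LYP-D3(BJ)/def2-SVP in the gas phase.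

Now the two sides of the step, the separated reactants and the product. The level of the geometry has a reaction energy that comes to -57.7 kcal/mol between the separate, relaxed molecules of the two sides, in electronic energy at B3LYP-D3(BJ)/def2-SVP in the gas phase. The single point with the new basis set has a reaction energy that comes to -53.2 kcal/mol between the separate, relaxed molecules of the two sides, in electronic energy at B3LYP-D3(BJ)/def2-TZVP//B3LYP-D3(BJ)/def2-SVP in the gas phase. The new functional on that basis set brings a reaction energy that comes to -63.4 kcal/mol between the separate, relaxed molecules of the two sides, in electronic energy at PBE0-D3(BJ)/def2-TZVP//B3LYP-D3(BJ)/def2-SVP in the gas phase. The remaining level brings a reaction energy that comes to -61.3 kcal/mol between the separate, relaxed molecules of the two sides, in electronic energy at ωB97X-D/6-311+G(d,p)//B3LYP-D3(BJ)/def2-SVP in the gas phase.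

How far does each single point stand from the barrier at the level of the geometry? Taking the levels in the same order, going from B3LYP-D3(BJ)/def2-SVP to B3LYP-D3(BJ)/def2-TZVP//B3LYP-D3(BJ)/def2-SVP, in electronic energy in the gas phase, raises the barrier, counted from the separated molecules, by 2.1 kcal/mol. Next, going from B3LYP-D3(BJ)/def2-SVP to PBE0-D3(BJ)/def2-TZVP//B3LYP-D3(BJ)/def2-SVP, in electronic energy in the gas phase, moves the barrier, counted from the separated molecules, by 0.8 kcal/mol: the two values count as about the same. Finally, going from B3LYP-D3(BJ)/def2-SVP to ωB97X-D/6-311+G(d,p)//B3LYP-D3(BJ)/def2-SVP, in electronic energy in the gas phase, raises the barrier, counted from the separated molecules, by 3.6 kcal/mol.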